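Groups at the reacting atoms, read off `[CH:8]#[N+:2][S-:4].CC(C)[C:7]1=[CH:3]CCC1>>CC(C)[C@@:7]12CCC[C@@H:3]1[CH:8]=[N:2][S:4]2`: C7 of the alkene carries an isopropyl group and a ring methylene, and C3, across the double bond from it, carries one hydrogen and a ring methylene. The step drawn here, read from left to right, is a 1,3-dipolar cycloaddition of a nitrile sulfide to an alkene. The alkene is a cyclopentene: a five-membered carbocycle made of C7, C3 and three methylene groups, with the double bond C3-C7 inside the ring and the isopropyl group as its one substituent. C7 has no hydrogen on it. The nitrile sulfide is a three-atom chain of C8, N2 and S4, and C8 bears one hydrogen as its one substituent. The drawing puts a formal plus on N2 and a formal minus on S4. C8-N2 is drawn as a triple bond, the nitrogen-sulfur bond as a single bond. The two ends of the chain, C8 and S4, are the atoms that bond to the alkene. C8-C3 forms, which joins the hydrogen-bearing carbon of the nitrile sulfide to the hydrogen-bearing carbon of the alkene. S4-C7 forms, which puts the sulfur on the carbon carrying the isopropyl group. Nothing breaks outright: C8-N2 drops to a double bond and C3-C7 drops to a single bond. New in the product `CC(C)[C@@:7]12CCC[C@@H:3]1[CH:8]=[N:2][S:4]2` is a five-membered ring of C7, C3, C8, N2 and S4, fused to the carbocycle along C3-C7, and the formal charges are gone. C7 now bears S4, the isopropyl group, C3 and a ring methylene; C3 bears C8, C7, a ring methylene and its hydrogen; C8 keeps its hydrogen and is double-bonded to N2. The geometries come from B3LYP-D3(BJ)/def2-SVP; the barriers, electronic energies in the gas phase, count from the separated molecules. This step's barrier reads 3.8 kcal/mol at B3LYP-D3(BJ)/def2-SVP and 9.5 kcal/mol at ωB97M-V/def2-TZVP, a move by +5.7 kcal/mol. The 453 steps of its class computed alike show +5.1 kcal/mol in the median for that change, eight of ten between +4.1 kcal/mol and +6.2 kcal/mol: this step lies inside that span. For a next step of this class computed alike: add the class's median to the barrier at B3LYP-D3(BJ)/def2-SVP and allow for 1.1 kcal/mol: so near the sum came to the barrier at ωB97M-V/def2-TZVP in eight of ten or more of these steps. Held against this step: the sum, 8.9 kcal/mol, lies 0.6 kcal/mol from the barrier at ωB97M-V/def2-TZVP, 9.5 kcal/mol: inside the allowance.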